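How high is the barrier of the step `CC[C@:7]1(c2ccccn2)[CH2:1][C:2](=O)[O:8]1>>CC[C:7](c1ccccn1)=[CH2:1].O=[C:2]=[O:8]` at each level of theory applied to its saddle point, and what reaction energy goes with it?

The reactant holds a four-membered lactone ring. C7 is a ring carbon that bears an ethyl group and a pyridine ring, attached through the pyridine carbon next to the nitrogen, and it is bonded to the ring oxygen O8 and to the methylene carbon C1. Next to C1 stands C2, the carbonyl carbon, whose second ring bond runs to O8. C1 carries two hydrogens besides its two ring bonds.

Reading the two sides against each other, two bonds break: C1-C2 and C7-O8. C1-C7 rises to a double bond, which leaves the ethyl group and the pyridine ring on one alkene carbon, with the methylene end as the other. O8-C2 rises to a double bond, and C2 departs with both its oxygens as carbon dioxide.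

As drawn, from left to right, this step is a loss of carbon dioxide from a beta-lactone ([2+2] cycloreversion to an alkene).

The saddle point and the minima on both sides were optimised at B3LYP-D3(BJ)/def2-SVP, and M06-2X/6-31G(d) and ωB97X-D/def2-SVP are single points on those same structures. Three questions are open. How high is the barrier at the level of the geometry? What do the two single-point levels give for the barrier and the reaction energy? How far does each of their barriers lie from the first value?

Barriers are counted from the reactant at its lowest located minimum; unless something else is named they are given in electronic energy, in the gas phase, at B3LYP-D3(BJ)/def2-SVP. The step faces a barrier in electronic energy above the reactant at its lowest located minimum at B3LYP-D3(BJ)/def2-SVP in the gas phase that comes to 32.8 kcal/mol. The step as a whole comes with a -6.8 kcal/mol reaction energy in electronic energy between the separate, relaxed molecules of the two sides at B3LYP-D3(BJ)/def2-SVP in the gas phase.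

The first set of single points on the same structures yields a barrier in electronic energy above the reactant at its lowest located minimum at M06-2X/6-31G(d)//B3LYP-D3(BJ)/def2-SVP in the gas phase that comes to 42.6 kcal/mol. The step as a whole now carries a -1.3 kcal/mol reaction energy in electronic energy between the separate, relaxed molecules of the two sides at M06-2X/6-31G(d)//B3LYP-D3(BJ)/def2-SVP in the gas phase. In electronic energy in the gas phase, the change from B3LYP-D3(BJ)/def2-SVP to M06-2X/6-31G(d)//B3LYP-D3(BJ)/def2-SVP raises the barrier, counted from the reactant at its lowest located minimum, by 9.7 kcal/mol.

The second set of single points yields a barrier in electronic energy above the reactant at its lowest located minimum at ωB97X-D/def2-SVP//B3LYP-D3(BJ)/def2-SVP in the gas phase that comes to 41.4 kcal/mol. The step as a whole then carries a -2.3 kcal/mol reaction energy in electronic energy between the separate, relaxed molecules of the two sides at ωB97X-D/def2-SVP//B3LYP-D3(BJ)/def2-SVP in the gas phase. In electronic energy in the gas phase, the change from B3LYP-D3(BJ)/def2-SVP to ωB97X-D/def2-SVP//B3LYP-D3(BJ)/def2-SVP raises the barrier, counted from the reactant at its lowest located minimum, by 8.6 kcal/mol.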